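`C/[C:1](C1OCCO1)=[S+:5]\[O-:6].O=C[CH:4]=[CH2:7]>>C[C@@:1]1(C2OCCO2)[S:5][O:6][CH2:7][C@@H:4]1C=O`

`C/[C:1](C1OCCO1)=[S+:5]\[O-:6].C[CH:4]=[CH2:7]>>C[C@:1]1(C2OCCO2)[S:5][O:6][CH2:7][C@H:4]1C`

Read from left to right, both reactions drawn here are of one class: each is a 1,3-dipolar cycloaddition of a sulfine (a thiocarbonyl oxide) to an alkene.

Both the formyl member and the methyl member start from one and the same sulfine. Its carbon C1 carries a methyl group and a dioxolane ring, attached through the ring carbon between the two ring oxygens, and is double-bonded to S5. S5 bears a formal positive charge and is bonded to O6, which bears a formal negative charge. The partner in each case is an alkene with the double bond C4-C7, whose end C7 is a methylene carbon. In both members two bonds form: C1-C4 and O6-C7. None breaks as drawn; C1-S5 drops to a single bond, and C4-C7 drops to a single bond. The formal charges on S5 and O6 are gone from the products. The one group that differs stands on C4, an alkene atom that gains a bond: a formyl group in the formyl member, a methyl group in the methyl member. Each product is a saturated five-membered ring of C1, S5, O6, C7 and C4, with sulfur and oxygen adjacent. In it C1 keeps its methyl group and dioxolane ring, C7 is a ring methylene, and C4 carries a hydrogen and the formyl group or the methyl group.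

Gaps of 1.0 kcal/mol or less are left uncalled; electronic energy and the level B3LYP-D3(BJ)/def2-SVP apply to every barrier here; one set of geometries, from the gas phase, serves both media; for either member a barrier is the height above the separated molecules.

In the gas phase the barrier is 7.9 kcal/mol for the formyl member and 13.4 kcal/mol for the methyl member, a gap of 5.5 kcal/mol with the formyl member as the lower.

For the formyl member the barrier in a conductor-like polarizable continuum model of toluene is 9.2 kcal/mol, for the methyl member it is 14.4 kcal/mol, a gap of 5.2 kcal/mol with the formyl member as the lower.

The barriers move by +1.3 kcal/mol for the formyl member and by +1.0 kcal/mol for the methyl member between the gas phase and the conductor-like model of toluene; with its sign, as the methyl member's barrier less the formyl member's, the gap reads +5.5 kcal/mol and then +5.2 kcal/mol: a move of 0.3 kcal/mol.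

With 436 pairs of 356 reactions of this class counted, the same change of medium moves a barrier by 1.2 kcal/mol in the median and a pair's gap by 0.3 kcal/mol, sizes without sign; eight of ten gaps move by 0.6 kcal/mol or less; where the gap is called in the gas phase, in 297 pairs, the order holds in the conductor-like model of toluene in 272, turns in none and is too close to call in 25; this pair is one of those counted.

If a further pair of this class is in question, the gap in the conductor-like model of toluene is estimated as the gap in the gas phase, plus or minus 0.6 kcal/mol in eight cases of ten; a single barrier is another matter: its median move, 1.2 kcal/mol, is at least twice the gap's, 0.3 kcal/mol; how true the continuum model is lies outside these numbers.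

Worked on this pair: a move of 0.3 kcal/mol, within the allowance of 0.6 kcal/mol; the pair's order holds: the formyl member has the lower barrier in the gas phase and in the conductor-like model of toluene.

How often such an estimate holds was counted on some computed cases of the class; for further cases it may hold less often.

The def2-SVP basis is too small for the bonds of oxidised sulfur. On the same geometries the more reliable ωB97M-V/def2-TZVP gives gas-phase barriers of 19.7 kcal/mol for the formyl member and 24.5 kcal/mol for the methyl member.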